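Start at the reactant end, where every bond is still as drawn. One partner is `C[CH:5]=[N+:1]=[N-:3]`: a chain in which C5 carries a methyl group and one hydrogen and is joined to N1, which bears the formal positive charge, while the terminal N3 bears the negative one. The other partner is `C[C:8]1=[C:7](C)C(=O)OC1=O`, a five-membered anhydride ring whose carbon-carbon double bond C8-C7 carries a methyl group at each end and a carbonyl group next to each end. The product is `C[C@H:5]1[N:1]=[N:3][C@:7]2(C)C(=O)OC(=O)[C@:8]12C`.

What has to change to get from one side to the other? C5-C8 forms and N3-C7 forms, one at each end of the three-atom chain. C8-C7 drops to a single bond. C5-N1 drops to a single bond as well. The reacting atoms C5, N1, N3, C7 and C8 make a ring of five atoms at the transition state.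

The drawing tells nothing beyond that, and a sceptic has to ask for the rest. How high is the barrier? Where on the path does the transition state lie? Do the bonds change in one go or in separate episodes? Where does each of the two new bonds reach the midpoint of its change?

Two conventions have to be fixed, or the numbers mean nothing. For anything said about how far a bond has come, the bond orders are of Wiberg's kind, in the IAO basis. For the energies, the level is B3LYP-D3(BJ)/def2-SVP in the gas phase and the energies are given in electronic energy, unless something else is named; a barrier is counted from the complex of the two partners.

Now to the path itself. What needs to be known at its start is how far apart the two pairs of atoms stand and what the energy is there: at 2% of the stretch of the path in which the bonds change the electronic energy at B3LYP-D3(BJ)/def2-SVP in the gas phase is 6.0 kcal/mol above the complex of the two partners, with C5-C8 at 2.72 Å (bond order 0.06), N3-C7 at 2.64 Å (0.05).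

The next thing to look for is the top of the profile. According to the calculation, the transition state lies at 43% of the stretch of the path in which the bonds change. The two pairs of atoms are again what to look at: at 43% of the stretch of the path in which the bonds change the electronic energy at B3LYP-D3(BJ)/def2-SVP in the gas phase is 15.4 kcal/mol above the complex of the two partners, with C5-C8 at 2.20 Å (bond order 0.37), N3-C7 at 2.26 Å (0.29). How is that position to be judged? By the calculation's own criterion, judged by how far the bond changes have come, the transition state is early.

The height of the top is a barrier of 15.4 kcal/mol in electronic energy above the complex of the two partners at B3LYP-D3(BJ)/def2-SVP in the gas phase. Does that number depend on the method? On the same geometry, a second level yields a barrier of 16.6 kcal/mol in electronic energy above the complex of the two partners at ωB97M-V/def2-TZVP//B3LYP-D3(BJ)/def2-SVP in the gas phase.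

Then the question of episodes: along the path the bonds change in one stage. For each new bond the midpoint can be located separately. On the carbon side, C5-C8 reaches half of its change at 49% of the stretch of the path in which the bonds change. On the nitrogen side, N3-C7 reaches half of its change at 58% of that stretch.

What remains to be known is the far end of the stretch, with the new ring closed: at 100% of the stretch of the path in which the bonds change the electronic energy at B3LYP-D3(BJ)/def2-SVP in the gas phase is 13.0 kcal/mol below the complex of the two partners, with C5-C8 at 1.60 Å (bond order 0.91), N3-C7 at 1.62 Å (0.86).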